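For the reaction `C[C:4](C)=[C:9]=O.N[CH:7]=[O:1]>>C[C:4]1(C)[C:9](=O)[O:1][CH:7]1N`, which bonds change, how high is the barrier, and what is to be allowed for on a next step of the same class? A class here gathers steps in which the same bonds change; in this step a carbon-carbon bond forms, a carbon-oxygen bond forms, a carbon-carbon double bond becomes a single bond and a carbon-oxygen double bond becomes a single bond; its fellow members are steps that start from two molecules, from a public data set, recomputed here. For the class it counts which bonds change and which of them share an atom, nothing else in the molecules; no member has more than 10 non-hydrogen atoms. C4-C7 and C9-O1 are the two bonds to be made, while C4-C9 drops to a single bond and C7-O1 drops to a single bond. One partner, `C[C:4](C)=[C:9]=O`, is dimethylketene: C4 carries two methyl groups and is doubly bonded to C9, and C9 is doubly bonded in turn to a terminal oxygen atom. The other partner, `N[CH:7]=[O:1]`, is formamide: C7 carries an amino group and one hydrogen and is doubly bonded to O1. The reacting atoms form a ring of four atoms at the saddle point. What is new in the product, `C[C:4]1(C)[C:9](=O)[O:1][CH:7]1N`, is a four-membered lactone ring made of C4, C7, O1 and C9. In it C4 bears the two methyl groups, C7 bears the amino group and the hydrogen, O1 is the ring oxygen, and C9 is the carbonyl carbon. Both barriers are electronic energies in the gas phase, counted from the separated molecules, on geometries from B3LYP-D3(BJ)/def2-SVP. Between B3LYP/def2-SVP and B3LYP-D3(BJ)/def2-SVP this step's barrier moves by -5.4 kcal/mol: from 26.3 kcal/mol to 20.9 kcal/mol. In its class, 193 steps computed alike, the same change comes to -5.7 kcal/mol in the median and to between -7.1 kcal/mol and -4.8 kcal/mol in eight of ten: this step lies inside that span. The barrier at B3LYP-D3(BJ)/def2-SVP of a next step computed alike is estimated by its barrier at B3LYP/def2-SVP with the class's median added, give or take 1.4 kcal/mol: in the class itself that held for eight of ten or more of the steps. With nothing added this step's barriers at B3LYP/def2-SVP and at B3LYP-D3(BJ)/def2-SVP lie 5.4 kcal/mol apart; once the median is added the distance is 0.3 kcal/mol (the sum: 20.6 kcal/mol): within the allowance. The 193 steps counted include this step.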